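`O=[C:7]1[CH2:5]/[C:4](=C/Cc2ccccc2)[O:9]1`

Bonds to break: C5-C4 and C7-O9, in the step `O=[C:7]1[CH2:5]/[C:4](=C/Cc2ccccc2)[O:9]1>>O=[C:7]=[CH2:5].C(Cc1ccccc1)=[C:4]=[O:9]`.

The step drawn here, read from left to right, is a [2+2] cycloreversion of a 4-alkylidene beta-lactone to two ketenes.

The left side is one molecule, `O=[C:7]1[CH2:5]/[C:4](=C/Cc2ccccc2)[O:9]1`, with a four-membered ring of three carbons and one oxygen. C7 is the carbonyl carbon of that ring, with its own exocyclic oxygen, and it is bonded to C5 and O9. C5 is a methylene carbon carrying two hydrogens, bonded to C7 and C4. C4 is bonded to O9 and carries an exocyclic double bond to a carbon with one hydrogen and a benzyl group. The right side is two molecules. One is the unsubstituted ketene `[CH2:5]=[C:7]=O`, built from C5, C7 and the carbonyl oxygen. The other is the benzyl-substituted ketene `[O:9]=[C:4]=CCc1ccccc1`, built from C4, O9 and the alkene carbon with its benzyl group. No new bond joins atoms that were apart in the reactant. C5-C7 rises to a double bond, and O9-C4 rises to a double bond. C7 and C4 each end with two double bonds, one to each neighbour.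

The energies are electronic, in the gas phase; reaction energies are differences between the separate, relaxed molecules of the two sides; one set of geometries, optimised at B3LYP-D3(BJ)/def2-SVP, serves both levels.

From M06-2X/def2-TZVP to ωB97M-V/def2-TZVP this step's reaction energy goes from 27.9 kcal/mol to 29.3 kcal/mol: a shift of +1.4 kcal/mol.

Among the 54 steps counted for this class, the median shift is +1.3 kcal/mol, with eight of ten between +0.9 kcal/mol and +2.4 kcal/mol; this step is among those counted and lies inside that span.

Given a further step of the class, the class's rule gives that step's reaction energy at ωB97M-V/def2-TZVP as the one at M06-2X/def2-TZVP plus 1.3 kcal/mol, usually to within 1.1 kcal/mol, as far as that span reaches from the median; such a margin covers the move from one level to the other and says nothing of the error left at the second.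

This step by the rule: 27.9 kcal/mol plus 1.3 kcal/mol comes to 29.2 kcal/mol, where ωB97M-V/def2-TZVP gives 29.3 kcal/mol; the two values lie 0.1 kcal/mol apart, inside the margin.

How often such an estimate holds was counted on some computed cases of the class; for further cases it may hold less often.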